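Take the reaction as drawn, `COC(OC)[C:6](=[O:5])[SiH3:7]>>COC(OC)[C:6][O:5][SiH3:7]`, and ask which groups sit on the reacting atoms. As drawn, from left to right, this step is a 1,2-shift of silicon from carbon to oxygen in an acylsilane. What do you see at C6? It has three neighbours: O5 through a double bond, Si7 through a single bond, and a carbon that carries one hydrogen and two methoxy groups. That substituted carbon stands right next to the reacting centre, and it is the one carbon neighbour that C6 has. What sits on Si7? Three hydrogens, with C6 as its fourth neighbour. And O5? In the reactant it is bonded to C6 alone, as a carbonyl oxygen. Both O5 and Si7 are attached to C6, and they share no bond with each other. You are looking at one molecule on each side, with the same atoms on both: neither side has a ring, and neither carries a formal charge.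

Which bonds must change? Read the two sides label by label. The Si7-C6 bond breaks. The Si7-O5 bond forms. The C6-O5 bond drops to a single bond. What stays as drawn? The three hydrogens on silicon, the hydrogen and both methoxy groups on the neighbouring carbon, and the bond between that carbon and C6. What is new in the product, then? O5 now bears both C6 and Si7, Si7 bears O5 and its three hydrogens, and C6 is left with two neighbours, O5 and the carbon with the methoxy groups.

B3LYP-D3(BJ)/def2-SVP, gas phase, for energies, geometries and harmonic frequencies alike; in this class one molecule passes through the saddle point, and both barriers count from the reactant at its lowest located minimum. Added here is the change in zero-point energy, the energy that a molecule's vibrations keep even at absolute zero. This reaction's barrier: 42.1 kcal/mol in electronic energy, 41.4 kcal/mol with zero-point energy; the correction is -0.7 kcal/mol. 81 reactions of the class are counted: their median correction is -0.7 kcal/mol, and four of five run from -1.1 kcal/mol to -0.4 kcal/mol. Taking 0.7 kcal/mol off the electronic barrier of each of these reactions gave the one with zero-point energy to within 0.4 kcal/mol in at least four cases in five: the margin to keep. Here: 42.1 kcal/mol less 0.7 kcal/mol leaves 41.4 kcal/mol, against 41.4 kcal/mol computed: 0.0 kcal/mol apart, inside the margin. This step's electronic barrier is better taken from ωB97M-V/def2-TZVP, which on the same geometries gives 34.1 kcal/mol.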